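`CO[c:7]1[cH:2][cH:6]oc(=O)[cH:9]1.C[C:5]#[C:1]C(F)(F)F>>CO[C:7]1=[CH:2][C@H:6]2OC(=O)[C@@H:9]1[C:5](C)=[C:1]2C(F)(F)F`

`CO[c:7]1[cH:2][cH:6]oc(=O)[cH:9]1.CO[C:1]#[C:5]C>>CO[C:7]1=[CH:2][C@@H:6]2OC(=O)[C@H:9]1[C:5](C)=[C:1]2OC`

As drawn, from left to right, either reaction is a Diels-Alder reaction of a 2-pyrone with an alkyne.

Both reactions start from the same pyrone. It is a six-membered ring of five carbons and one oxygen, with a lactone carbonyl between the ring oxygen and C9 and a methoxy group on C7. C2, C6 and C9 each carry one hydrogen, and C6 is bonded to the ring oxygen. The diene runs C9-C7-C2-C6, with double bonds at C9-C7 and C2-C6. The partner in both reactions is an alkyne with the triple bond C5-C1 and a methyl group on C5.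

Two bonds form, the same in both reactions: C9-C5 and C6-C1. No bond breaks. C9-C7 drops to a single bond, C2-C6 drops to a single bond, C7-C2 rises to a double bond, and the triple bond C5-C1 ends as a double bond.

One group differs, and it sits on C1. The trifluoromethyl member has a trifluoromethyl group there, and the methoxy member has a methoxy group there. C1 gains a bond, so the changed group stands directly on a reacting atom.

Each product is a bridged bicycle with C6 and C9 as bridgeheads. Three two-atom bridges join them: the ring oxygen with the carbonyl carbon, C2 with C7, and C1 with C5.

No lower barrier is named where the two lie within 1.0 kcal/mol; the kind of energy and the medium stay the same throughout: electronic energy, in the gas phase; for either member a barrier is the height above the separated molecules; each structure is the one optimised at B3LYP-D3(BJ)/def2-SVP, whatever the level of its energy.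

The trifluoromethyl member's barrier stands at 18.8 kcal/mol and the methoxy member's at 22.0 kcal/mol at B3LYP-D3(BJ)/def2-SVP: the trifluoromethyl member has the lower barrier, by 3.2 kcal/mol.

The trifluoromethyl member comes to a barrier of 23.4 kcal/mol at ωB97M-V/def2-TZVP, the methoxy member to one of 26.4 kcal/mol; the trifluoromethyl member's is the lower by 3.0 kcal/mol.

Going from B3LYP-D3(BJ)/def2-SVP to ωB97M-V/def2-TZVP, the barrier of the trifluoromethyl member moves by +4.6 kcal/mol, that of the methoxy member by +4.4 kcal/mol; the gap, the methoxy member's barrier less the trifluoromethyl member's, goes from +3.2 kcal/mol to +3.0 kcal/mol: a move of 0.2 kcal/mol.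

Over 533 counted pairs, made of 315 reactions of this class, a single barrier moves by a median of 4.6 kcal/mol, the gap of a pair by a median of 0.6 kcal/mol, signs left aside; eight of ten gaps stay within 1.4 kcal/mol; among the 344 pairs with a called gap at B3LYP-D3(BJ)/def2-SVP the order is the same at ωB97M-V/def2-TZVP for 251, the other way round for 14 and too close to call for 79; the count takes in this pair too.

Should a further pair of this class come up, take the gap at B3LYP-D3(BJ)/def2-SVP as the estimate of the gap at ωB97M-V/def2-TZVP, usually to within 1.4 kcal/mol; against a gap's 0.6 kcal/mol, a barrier's own median move is 4.6 kcal/mol: twice as much or more; none of these numbers says how accurate either level is.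

This pair's own move of the gap, 0.2 kcal/mol, lies within the 1.4 kcal/mol that covers eight cases of ten; the order of the two holds, with the trifluoromethyl member the lower at B3LYP-D3(BJ)/def2-SVP as at ωB97M-V/def2-TZVP.

How often such an estimate holds was counted on some computed cases of the class; for further cases it may hold less often.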